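`C[CH:4]=[N+:7]=[N-:9].C[C:3]#[C:5]C(F)(F)F>>C[C@@H:4]1[N:7]=[N:9][C:3](C)=[C:5]1C(F)(F)F`

`C[CH:4]=[N+:7]=[N-:9].COC[C:5]#[C:3]C>>COC[C:5]1=[C:3](C)[N:9]=[N:7][C@H:4]1C`

As drawn, from left to right, either reaction is a 1,3-dipolar cycloaddition of a diazo compound to an alkyne.

Common to both reactions is the diazo compound, diazoethane, a chain of C4, N7 and N9 in which C4 carries a methyl group and a hydrogen, N7 bears a formal positive charge and N9 a formal negative charge. Also common is the methyl group on C3 of the alkyne, where C3 is triply bonded to C5. Two bonds form in the trifluoromethyl member and the methoxymethyl member alike: C4-C5 and N9-C3. They close a ring of five atoms: C4, N7, N9, C3 and C5. None of the drawn bonds breaks. C4-N7 drops to a single bond, and C5-C3 is drawn as a double bond in the product. The one group that is changed stands on C5. In the trifluoromethyl member, C5 carries a trifluoromethyl group, three fluorines on one carbon; in the methoxymethyl member, it carries a methoxymethyl group, a methylene bonded to the oxygen of a methoxy group. Either group sits directly on a reacting atom, at one end of the new bond C4-C5. Each product is a neutral ring in which N7 and N9 are joined by a double bond.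

No lower barrier is named where the two lie within 1.0 kcal/mol; the numbers compared are electronic energies in the gas phase; the two barriers have one kind of zero: the separated molecules; each structure is the one optimised at B3LYP-D3(BJ)/def2-SVP, whatever the level of its energy.

For the trifluoromethyl member the barrier at B3LYP/def2-SVP is 12.8 kcal/mol, for the methoxymethyl member it is 17.5 kcal/mol: the two lie 4.7 kcal/mol apart, and the trifluoromethyl member has the lower barrier.

The trifluoromethyl member's barrier stands at 6.1 kcal/mol and the methoxymethyl member's at 9.7 kcal/mol at B3LYP-D3(BJ)/def2-SVP; the trifluoromethyl member's is the lower by 3.6 kcal/mol.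

Set against B3LYP/def2-SVP, B3LYP-D3(BJ)/def2-SVP moves the trifluoromethyl member's barrier by -6.7 kcal/mol and the methoxymethyl member's by -7.8 kcal/mol; the gap between the two, counted as the methoxymethyl member's barrier less the trifluoromethyl member's, changes from +4.7 kcal/mol to +3.6 kcal/mol, by 1.1 kcal/mol.

For the 327 pairs counted in this class, which 313 reactions make up, by size, the median move is 6.9 kcal/mol for a barrier and 0.7 kcal/mol for a gap, and eight gaps of ten move by 1.8 kcal/mol or less; 238 of the pairs have a gap that is called at B3LYP/def2-SVP: at B3LYP-D3(BJ)/def2-SVP the order is kept in 184 of these, turned round in 11 and too close to call in 43; the count holds this pair too.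

As for a further pair of this class, the gap at B3LYP/def2-SVP carries over to B3LYP-D3(BJ)/def2-SVP as it is, within 1.8 kcal/mol in eight cases of ten; against a gap's 0.7 kcal/mol, a barrier's own median move is 6.9 kcal/mol: twice as much or more; the 1.8 kcal/mol comes from the spread of the gaps' moves and holds nothing of the error of either level.

With 1.1 kcal/mol, the move of this pair's gap lies within the 1.8 kcal/mol that eight of ten keep; and the order stands: the lower barrier is the trifluoromethyl member's at B3LYP/def2-SVP and at B3LYP-D3(BJ)/def2-SVP.

How often such an estimate holds was counted on some computed cases of the class; for further cases it may hold less often.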